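Question: how does `[CH3:2][C@H:4]1[C@@H:5]([C:8]#[N:9])N1C` pass into `C=CN(C)C=C=N`, what does the transition state look like, and how high is the barrier?

The forecaster thought at once of a hydrogen shift coupled to the opening of the three-membered ring. The drawn structures show what has to happen. H2 sits on the methyl carbon C2, which is attached to the ring carbon C4. The neighbouring ring carbon C5 carries the cyano group, C8 and N9. In the product the former H2 is found on N9, so the bond N9-H2 forms and the bond C2-H2 breaks. The ring bond C4-C5 breaks as well, and the ring nitrogen with its methyl group keeps both carbon arms. The bond C2-C4 rises to a double bond, and the same holds for C5-C8. The six atoms H2, C2, C4, C5, C8 and N9 form the ring of reacting atoms at the transition state.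

On the barrier, the forecaster reasoned that opening the small ring should give back energy along the way. It reasoned that the lone pair of the ring nitrogen could support both C4 and C5 while their bond stretches. The cyano group was expected to carry arriving electron density from C5 on toward N9, the atom to which the hydrogen travels. Against this, the forecaster held that a cyano nitrogen should be a reluctant taker of hydrogen, that it would lie at some distance from the methyl group, and that the carbon C8 would have to bend. From these opposing items the forecaster inferred its value for the barrier. For the geometry, the forecaster pictured the ring bond stretched past a normal single bond but still holding on. It expected the new bond to nitrogen to be still long, with the hydrogen about midway between its two partners. The forecaster assumed that the energy given back by ring opening would offset the loss of the triple bond, so that the reaction should be about thermoneutral. From that balance it concluded that the saddle point should be central.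

Now the calculation, geometry before energy. The ring bond starts from a C4-C5 distance of 1.51 Å at the reactant end of the path, and the hydrogen starts from a C2-H2 distance of 1.10 Å. At the saddle point the calculation gives lengths of 1.25 Å for N9-H2 and 1.51 Å for C2-H2 and 2.00 Å for C4-C5 at the transition state. The new bond ends as an N9-H2 distance of 1.03 Å at the product end of the path.

How far has each bond changed at that point? In what follows, by bond order is meant the Wiberg bond order in the IAO basis, by charge the IAO charge, at B3LYP-D3(BJ)/def2-SVP. The calculation gives N9-H2 with a bond order of 0.51 at the transition state, beside C2-H2 with a bond order of 0.36 and C4-C5 with a bond order of 0.35. According to the calculation, the three forming and breaking bonds have made 61% of their change in bond order on average. It also finds that along the path the bonds change in one stage, with a synchronicity of 0.97 at the transition state. The travelling hydrogen carries a charge of 0.21 e on H2 at the transition state, and its destination shows a charge of -0.30 e on N9.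

The energies need a convention: barriers are counted from the minimum at the reactant end of the path; unless something else is named they are given in electronic energy, in the gas phase, at ωB97M-V/def2-TZVP//B3LYP-D3(BJ)/def2-SVP. The calculation gives a 59.3 kcal/mol barrier in electronic energy above the minimum at the reactant end of the path at ωB97M-V/def2-TZVP//B3LYP-D3(BJ)/def2-SVP in the gas phase. For the balance between the two ends it gives a reaction energy of 23.0 kcal/mol in electronic energy between the minima at the two ends of the path at ωB97M-V/def2-TZVP//B3LYP-D3(BJ)/def2-SVP in the gas phase. At this level the reaction is thus more uphill than the forecaster's guess of about thermoneutral.

The verdicts can then be taken guess by guess. On the new bond to nitrogen, the blind forecast of 1.35 Å for N9-H2 at the transition state came out 0.10 Å too long, which counts as a hit. On the ring bond, the forecast of 2.15 Å for C4-C5 came out 0.15 Å too long, which counts as a hit. On the place of the saddle point along the path, the blind forecast that the transition state would be central does not hold: the saddle point is late. On the height of the climb, the blind forecast of 40.0 kcal/mol for the barrier in electronic energy above the minimum at the reactant end of the path at ωB97M-V/def2-TZVP//B3LYP-D3(BJ)/def2-SVP in the gas phase came out 19.3 kcal/mol too low.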